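Start with the two alkenes. In `CCO[C:9]1=[CH:2]CCCC1` an ethoxy group sits on C9, one end of the ring double bond, and C2 at the other end carries a hydrogen. In `FC(F)(F)[C:9]1=[CH:2]CCCC1` a trifluoromethyl group stands in that same place on C9. Both alkenes meet `[CH:3]#[N+:8][CH2-:6]`, whose two reacting ends are C3 and C6. The ethoxy case as drawn is `[CH:3]#[N+:8][CH2-:6].CCO[C:9]1=[CH:2]CCCC1>>CCO[C@:9]12CCCC[C@H:2]1[CH:3]=[N:8][CH2:6]2`. C3-C2 forms and C6-C9 forms in the same step, and the trifluoromethyl case is drawn the same way. The product carries a five-membered ring fused onto the six-membered ring. The group that changes stands directly on C9, an atom that gains a bond.

The forecaster pictured the dipole as a strong nucleophile with its filled orbital on C6, a placement that is probably mistaken, as that orbital spans both ends and is usually taken to be larger on C3. It reasoned that a trifluoromethyl group on C9 would pull density out of the double bond and lower the empty orbital there. The forecaster expected that change to improve the match with the dipole. An ethoxy group should do the opposite and put donor density on C9 where C6 must attack, the forecaster thought, though it probably misplaced that density, which in an enol ether goes mainly to the far carbon, C2. The forecaster concluded that the trifluoromethyl member would have the lower barrier, and it guessed how wide the gap would be.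

What follows is electronic energy at ωB97M-V/def2-TZVP on geometries from B3LYP-D3(BJ)/def2-SVP in the gas phase, with each barrier counted from the separated molecules, wherever nothing else is named. The blind forecast that the trifluoromethyl member would have the lower barrier holds: the barrier in electronic energy above the separated molecules at ωB97M-V/def2-TZVP//B3LYP-D3(BJ)/def2-SVP in the gas phase for the ethoxy member, 19.3 kcal/mol, is higher than that for the trifluoromethyl member, 8.5 kcal/mol. On the size of the gap, the blind forecast of 5.0 kcal/mol for the gap by which the trifluoromethyl member would lie below the other, both barriers taken in electronic energy above the separated molecules at ωB97M-V/def2-TZVP//B3LYP-D3(BJ)/def2-SVP in the gas phase, came out 5.8 kcal/mol too small. In the calculation, the barrier in electronic energy above the separated molecules at ωB97M-V/def2-TZVP//B3LYP-D3(BJ)/def2-SVP in the gas phase of the ethoxy member lies 10.8 kcal/mol above that of the trifluoromethyl member. For comparison, the barrier in electronic energy above the separated molecules at B3LYP-D3(BJ)/def2-SVP in the gas phase for the trifluoromethyl member, 5.5 kcal/mol, is lower than that for the ethoxy member, 15.7 kcal/mol.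

Now the two transition states, one bond at a time. The bond to ask about next is C6-C9, at the carbon that bears the group. C6-C9 at the transition state of the ethoxy member, 2.35 Å, is shorter than that bond at the transition state of the trifluoromethyl member, 2.50 Å. Across the ring double bond stands the other new bond, and C3-C2 at the transition state of the ethoxy member, 2.42 Å, is longer than that bond at the transition state of the trifluoromethyl member, 2.33 Å. Within each member, C3-C2 at the transition state of the ethoxy member, 2.42 Å, is longer than C6-C9, 2.35 Å, and C3-C2 at the transition state of the trifluoromethyl member, 2.33 Å, is shorter than C6-C9, 2.50 Å.

The charges are IAO charges and the bond orders are of Wiberg's kind, in the IAO basis, at B3LYP-D3(BJ)/def2-SVP. The transition state is early in both members. Look then at the carbon carrying the group: the charge on C9 at the transition state of the trifluoromethyl member, -0.11 e, is more negative than that at the transition state of the ethoxy member, 0.16 e. On its neighbour in the ring, the charge on C2 at the transition state of the ethoxy member, -0.20 e, is more negative than that at the transition state of the trifluoromethyl member, -0.13 e. Turning to the other reactant, the charge on C3 at the transition state of the ethoxy member, -0.13 e, is more negative than that at the transition state of the trifluoromethyl member, -0.10 e, and the charge on C6 at the transition state of the trifluoromethyl member, -0.23 e, and that at the transition state of the ethoxy member, -0.23 e, are about the same.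

At the end of the step, the reaction energy in electronic energy between the separate, relaxed molecules of the two sides at ωB97M-V/def2-TZVP//B3LYP-D3(BJ)/def2-SVP in the gas phase for the trifluoromethyl member, -75.3 kcal/mol, is lower than that for the ethoxy member, -69.9 kcal/mol.

Does the C3-C2 distance go along with the barrier here?

In this pair the lower barrier in electronic energy above the separated molecules at ωB97M-V/def2-TZVP//B3LYP-D3(BJ)/def2-SVP in the gas phase goes with the shorter C3-C2 distance at the transition state.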